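The problem concerns the rearrangement `N[CH:4]([CH:6]=[O:7])[C:1](=O)O>>N/[CH:4]=[CH:6]/[O:7][C:1](=O)O`, in which the carboxyl carbon of an amino aldehyde acid is handed from carbon to oxygen within one molecule. How high is the barrier of this step, and what is its reaction energy? On the convention of the answer: barriers are counted from the reactant as the data set optimised it on its own; unless something else is named they are given in electronic energy, in the gas phase, at B3LYP-D3/TZVP. The energies are the RGD1 data set's own, at B3LYP-D3/TZVP; the set assigned the saddle point to this reaction with a trained classifier and reports no path followed from it at a DFT level; bond orders and charges are ours, at B3LYP-D3(BJ)/def2-SVP on the data set's geometries.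

The solution begins with the drawn structures. In the reactant `N[CH:4]([CH:6]=[O:7])[C:1](=O)O`, C4 carries the amino group, the aldehyde group made of C6 and O7, and the carboxyl carbon C1. In the product `N/[CH:4]=[CH:6]/[O:7][C:1](=O)O`, C1 is attached to O7. Between the two pictures C1-O7 forms and C4-C1 breaks. C4-C6 rises to a double bond, and C6-O7 drops to a single bond. The four reacting atoms C1, C4, C6 and O7 make up a ring of four atoms at the saddle point, so the migrating carbon is held between its old partner and its new one.

What geometry and what height does such a saddle point have? The forecaster reasoned that a four-centre shift of an acyl group would be costly. It expected a barrier above that of an ordinary tautomerisation. The forecaster argued that the amino group on C4 should support the developing double bond, and it thought that this help would be partly offset by the bonding pair left on C4. The forecaster held that the hydroxyl group on C1 should stabilise the bridging carbon and that this would reduce the cost of the arrangement. For the geometry the forecaster pictured C1 roughly equally engaged with both partners. It expected the forming contact to oxygen to be the shorter of the two, since it judged oxygen to be the smaller atom and its bond to carbon to be intrinsically shorter.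

The geometry comes next. For this saddle point the calculation gives 1.87 Å for C1-O7 and 2.18 Å for C4-C1 at the transition state. On the forming bond, the forecast of 1.92 Å for C1-O7 came out 0.05 Å too long, which counts as a hit. On the breaking bond, the forecast of 2.08 Å for C4-C1 came out 0.10 Å too short, which counts as a hit.

How far has each bond changed at these distances? A word on the measures used: the charges are IAO charges and the bond orders are of Wiberg's kind, in the IAO basis, at B3LYP-D3(BJ)/def2-SVP on the data set's geometries. The calculation gives a bond order of 0.43 for C1-O7 at the transition state and a bond order of 0.31 for C4-C1. Expressed as shares of the change, C1-O7 has made 41% of its change in bond order, and C4-C1 has made 66% of its change in bond order. The two bonds of the ring that change only in order stand in between their drawn values, the calculation giving a bond order of 1.34 for C4-C6 and a bond order of 1.43 for C6-O7. As to where the saddle point lies between the two sides, the transition state is central. The charges give C1 with a charge of 0.56 e at the transition state, C4 with a charge of -0.20 e and O7 with a charge of -0.40 e.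

The remaining question is the height. For the forward direction the calculation gives a barrier of 64.8 kcal/mol in electronic energy at B3LYP-D3/TZVP in the gas phase (above the reactant as the data set optimised it on its own). On that quantity, the blind forecast of 42.0 kcal/mol for the barrier in electronic energy at B3LYP-D3/TZVP in the gas phase (above the reactant as the data set optimised it on its own) came out 22.8 kcal/mol too low. The balance between the two sides is given as a reaction energy of 5.0 kcal/mol in electronic energy at B3LYP-D3/TZVP in the gas phase (between the molecules of the two sides, each as the data set optimised it on its own). For the back reaction the calculation gives a reverse barrier of 59.8 kcal/mol in electronic energy at B3LYP-D3/TZVP in the gas phase (above the product as the data set optimised it on its own).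

The answer: a barrier of 64.8 kcal/mol in electronic energy at B3LYP-D3/TZVP in the gas phase (above the reactant as the data set optimised it on its own); a reaction energy of 5.0 kcal/mol in electronic energy at B3LYP-D3/TZVP in the gas phase (between the molecules of the two sides, each as the data set optimised it on its own).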